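Look first at what sits on the reacting atoms of `CC(=O)/[CH:7]=[N+:3](/C)[O-:4]` and `C[C:6]([N+](=O)[O-])=[CH2:1]`. The acetyl group sits on C7, which is double-bonded to N3. N3 also carries a methyl group and O4, the atom with the formal negative charge. In the other molecule a methyl group and a nitro group sit on C6, and C1 is a bare methylene end.

Which bonds can form? C7 and O4 are the two ends that must each find a partner, and the carbon-carbon double bond offers two. You can join O4 to C6 and C7 to C1, as in `CC(=O)/[CH:7]=[N+:3](/C)[O-:4].C[C:6]([N+](=O)[O-])=[CH2:1]>>CC(=O)[C@@H:7]1[N:3](C)[O:4][C@@:6](C)([N+](=O)[O-])[CH2:1]1`. Or you can join O4 to C1 and C7 to C6, as in `CC(=O)/[CH:7]=[N+:3](/C)[O-:4].C[C:6]([N+](=O)[O-])=[CH2:1]>>CC(=O)[C@@H:7]1[N:3](C)[O:4][CH2:1][C@@:6]1(C)[N+](=O)[O-]`. Either way the product holds a five-membered ring of C7, N3, O4 and the two carbons of the double bond. Each joining comes in an endo and an exo form. That gives you four paths: the endo substituted carbon at oxygen path, the endo substituted carbon at carbon path, the exo substituted carbon at oxygen path and the exo substituted carbon at carbon path.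

What could you say from the structures alone? The forecaster reasoned that the nitro group would polarise the double bond and make C1 the electrophilic end. It reasoned that O4 would be the most nucleophilic end of its molecule, so O4 should pair with C1 and C7 with C6. The forecaster thought that this pairing would also avoid a carbon-oxygen bond at a fully substituted carbon. Both paths with the substituted carbon at oxygen were expected to lie above both paths with it at carbon. Within the carbon pair, endo should lie below exo. The forecaster argued that the nitro oxygens would interact with the developing charge on the dipole in the endo approach. Within the oxygen pair, exo should lie below endo. The forecaster judged that endo would press the nitro group against the methyl group on N3 and the acetyl group, and that this path would be the highest of all.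

What follows is electronic energy at ωB97M-V/def2-TZVP on geometries from B3LYP-D3(BJ)/def2-SVP in the gas phase wherever nothing else is named, with each barrier counted from the separated molecules. Concerning the four barriers, the blind forecast that the barriers would rise in the order the endo substituted carbon at carbon path, the exo substituted carbon at carbon path, the exo substituted carbon at oxygen path and the endo substituted carbon at oxygen path does not hold: in rising order of the barrier in electronic energy above the separated molecules at ωB97M-V/def2-TZVP//B3LYP-D3(BJ)/def2-SVP in the gas phase: the endo substituted carbon at oxygen path, 8.3 kcal/mol, and the endo substituted carbon at carbon path, 8.6 kcal/mol, about the same; the exo substituted carbon at oxygen path, 10.7 kcal/mol; the exo substituted carbon at carbon path, 13.4 kcal/mol.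

How close are the two endo paths? The barrier in electronic energy above the separated molecules at ωB97M-V/def2-TZVP//B3LYP-D3(BJ)/def2-SVP in the gas phase of the endo substituted carbon at oxygen path and that of the endo substituted carbon at carbon path lie 0.3 kcal/mol apart, which counts as about the same. The endo substituted carbon at oxygen path and the endo substituted carbon at carbon path lie too close to name a winner. Now set the exo paths beside the endo substituted carbon at oxygen path. The barrier in electronic energy above the separated molecules at ωB97M-V/def2-TZVP//B3LYP-D3(BJ)/def2-SVP in the gas phase of the endo substituted carbon at oxygen path lies 2.4 kcal/mol below that of the exo substituted carbon at oxygen path. The barrier in electronic energy above the separated molecules at ωB97M-V/def2-TZVP//B3LYP-D3(BJ)/def2-SVP in the gas phase of the endo substituted carbon at oxygen path lies 5.1 kcal/mol below that of the exo substituted carbon at carbon path.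

What do the four saddle points look like? At each of them the reacting atoms form a ring of five atoms. Before you read how far the bonds have come, note that bond orders are Wiberg bond orders in the IAO basis, at B3LYP-D3(BJ)/def2-SVP.

Follow the endo substituted carbon at oxygen path to its saddle point, which shows lengths of 2.01 Å for C7-C1 and 2.19 Å for O4-C6 at the transition state of the endo substituted carbon at oxygen path. C7-C1 is further along than O4-C6 at the transition state of the endo substituted carbon at oxygen path, and the two forming bonds have made 39% of their change in bond order on average at the transition state of the endo substituted carbon at oxygen path. The transition state of the endo substituted carbon at oxygen path is early, with a synchronicity of 0.73 at the transition state of the endo substituted carbon at oxygen path.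

The endo substituted carbon at carbon path joins the atoms the other way, with lengths of 2.34 Å for C7-C6 and 1.82 Å for O4-C1 at the transition state of the endo substituted carbon at carbon path. At the transition state of the endo substituted carbon at carbon path, C7-C6 is less advanced than O4-C1, and the two forming bonds have made 43% of their change in bond order on average at the transition state of the endo substituted carbon at carbon path. The transition state of the endo substituted carbon at carbon path is central, with a synchronicity of 0.71 at the transition state of the endo substituted carbon at carbon path.

And the exo forms? The exo substituted carbon at oxygen path has lengths of 2.06 Å for C7-C1 and 2.20 Å for O4-C6 at the transition state of the exo substituted carbon at oxygen path. At the transition state of the exo substituted carbon at oxygen path, O4-C6 is less advanced than C7-C1, and the two forming bonds have made 37% of their change in bond order on average at the transition state of the exo substituted carbon at oxygen path. The transition state of the exo substituted carbon at oxygen path is early, with a synchronicity of 0.75 at the transition state of the exo substituted carbon at oxygen path.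

The exo substituted carbon at carbon path has lengths of 2.29 Å for C7-C6 and 1.90 Å for O4-C1 at the transition state of the exo substituted carbon at carbon path. The two forming bonds have made 41% of their change in bond order on average. The transition state of the exo substituted carbon at carbon path is central, with a synchronicity of 0.80 at the transition state of the exo substituted carbon at carbon path.

What about the products? In rising order of the reaction energy in electronic energy between the separate, relaxed molecules of the two sides at ωB97M-V/def2-TZVP//B3LYP-D3(BJ)/def2-SVP in the gas phase: the endo substituted carbon at oxygen path, -38.1 kcal/mol, and the exo substituted carbon at oxygen path, -37.9 kcal/mol, about the same; the endo substituted carbon at carbon path, -30.2 kcal/mol, and the exo substituted carbon at carbon path, -29.9 kcal/mol, about the same.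

One more set of barriers belongs beside these. The endo paths come to a barrier on the endo substituted carbon at oxygen path of 3.0 kcal/mol in electronic energy above the separated molecules at B3LYP-D3(BJ)/def2-SVP in the gas phase and a barrier on the endo substituted carbon at carbon path of 4.1 kcal/mol in electronic energy above the separated molecules at B3LYP-D3(BJ)/def2-SVP in the gas phase. The exo paths come to a barrier on the exo substituted carbon at oxygen path of 5.3 kcal/mol in electronic energy above the separated molecules at B3LYP-D3(BJ)/def2-SVP in the gas phase and a barrier on the exo substituted carbon at carbon path of 8.9 kcal/mol in electronic energy above the separated molecules at B3LYP-D3(BJ)/def2-SVP in the gas phase.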